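Start with the two structures as drawn. The hydrogen member is `N[C:6](=[C:9]=[NH:1])[C:7](=[O:4])[OH:2]`, the methyl member is `C[O:2][C:7](=[O:4])[C:6](N)=[C:9]=[NH:1]`. In both, C6 carries an amino group and sits between two carbons: C7, which bears the doubly bonded O4 and the singly bonded O2, and C9, which is doubly bonded to N1. In the step the oxygen O2 moves across. The C7-O2 bond breaks and the O2-C9 bond forms, and the reacting atoms O2, C7, C6 and C9 close a ring of four atoms at the transition state. For the hydrogen member the whole change reads `N[C:6](=[C:9]=[NH:1])[C:7](=[O:4])[OH:2]>>[H]/[N:1]=[C:9](\[OH:2])[C:6](N)=[C:7]=[O:4]`.

The one thing that differs is the group on O2, a hydrogen or a methyl group. That group sits directly on the atom that gives up one bond and takes on another.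

What would one expect from this? The forecaster reasoned that a methyl group would help O2 attach to C9, and it reasoned that the same push would tie O2 to C7, so that the electronic effects should cancel. The forecaster thought the methyl group would have to swing over the skeleton near the amino group and the imine, whereas a hydrogen should find room there easily. It reasoned that the hydroxyl hydrogen could turn toward N1 or O4 and would find a stabilising contact there. From both points it expected the hydrogen member to cross with the smaller climb.

To check this an energy scale is needed: barriers are counted from the minimum at the reactant end of the path; unless something else is named they are given in electronic energy, in the gas phase, at ωB97M-V/def2-TZVP//B3LYP-D3(BJ)/def2-SVP. On the two barriers: the blind forecast that the hydrogen member would have the lower barrier does not hold: the barrier in electronic energy above the minimum at the reactant end of the path at ωB97M-V/def2-TZVP//B3LYP-D3(BJ)/def2-SVP in the gas phase for the methyl member, 33.0 kcal/mol, is lower than that for the hydrogen member, 36.0 kcal/mol. From one member to the other, the barrier in electronic energy above the minimum at the reactant end of the path at ωB97M-V/def2-TZVP//B3LYP-D3(BJ)/def2-SVP in the gas phase of the methyl member lies 3.0 kcal/mol below that of the hydrogen member. On the size of the gap: the blind forecast of 2.0 kcal/mol for the gap by which the hydrogen member would lie below the other, both barriers taken in electronic energy above the minimum at the reactant end of the path at ωB97M-V/def2-TZVP//B3LYP-D3(BJ)/def2-SVP in the gas phase, came out 5.0 kcal/mol too large.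

Now the transition states, bond by bond. The group stands on O2. The new bond from that oxygen is the one to ask about at the start, and the calculation gives that O2-C9 at the transition state of the hydrogen member, 1.79 Å, is longer than that bond at the transition state of the methyl member, 1.75 Å. Within the hydrogen member the calculation finds that C7-O2 at the transition state of the hydrogen member, 1.66 Å, is shorter than O2-C9, 1.79 Å. Within the methyl member it finds that C7-O2 at the transition state of the methyl member, 1.63 Å, is shorter than O2-C9, 1.75 Å.

How far have the bonds come? Here by bond order is meant the Wiberg bond order in the IAO basis, at B3LYP-D3(BJ)/def2-SVP. On that footing the two members are about the same in the C7-O2 distance, the mean share of their change in bond order that the two forming and breaking bonds have made and the synchronicity, all at the transition state. As for the place of the saddle point on the path, the transition state is central in both members.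

That leaves the end of the step, where the ketene and the imidate group stand in place of the starting groups; the calculation gives that the reaction energy in electronic energy between the minima at the two ends of the path at ωB97M-V/def2-TZVP//B3LYP-D3(BJ)/def2-SVP in the gas phase for the methyl member, 9.7 kcal/mol, is higher than that for the hydrogen member, 5.5 kcal/mol.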